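The bonds to be broken and made go by their atom labels in this reaction: `O=[C:9]1[CH2:3][C@@:4](c2cccnc2)(C(F)(F)F)[O:6]1>>O=[C:9]=[O:6].FC(F)(F)[C:4](c1cccnc1)=[CH2:3]`. As drawn, from left to right, this step is a loss of carbon dioxide from a beta-lactone ([2+2] cycloreversion to an alkene). C3-C9 breaks and C4-O6 breaks. C3-C4 rises to a double bond, and O6-C9 rises to a double bond.

The left side is one molecule, a four-membered beta-lactone with a pyridine ring and a trifluoromethyl group on the same ring carbon. Its ring atoms are C9, C3, C4 and O6. C9 is the carbonyl carbon: it carries a doubly bonded oxygen that has no label, and it has single bonds to C3 and O6. C3 is a methylene carbon with two hydrogens. C4 has four different partners: C3, O6, the carbon of the trifluoromethyl group and a carbon of the pyridine ring. It is a stereocentre, and the drawing specifies its configuration. The pyridine ring is attached through the carbon meta to its nitrogen.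

The right side holds two separate molecules. One is carbon dioxide, in which C9 stands at the centre, doubly bonded to O6 and to the unlabelled oxygen. The other is an alkene with C3 as its methylene end. The second alkene carbon, C4, bears the trifluoromethyl group and the pyridine ring, and it has no hydrogen. With three partners in the alkene, C4 is a stereocentre no longer.

The geometries come from B3LYP-D3(BJ)/def2-SVP and stay the same at both levels; by reaction energy is meant the difference between the separate, relaxed molecules of the two sides; all energies are electronic energies in the gas phase. At B3LYP/def2-SVP this step's reaction energy is -14.9 kcal/mol; at B3LYP-D3(BJ)/def2-SVP it is -10.8 kcal/mol, a shift of +4.1 kcal/mol. For this class (172 counted steps), the shift has a median of +4.2 kcal/mol, eight of ten from +3.4 kcal/mol to +4.8 kcal/mol; among those counted, this step lies inside that span. As to a further step of the class, add 4.2 kcal/mol to the value at B3LYP/def2-SVP, and the result estimates its reaction energy at B3LYP-D3(BJ)/def2-SVP, allowing 0.8 kcal/mol, that span's farthest reach from its median; the margin is on the shift between the two levels alone, not on how accurate either level is. This step by the rule: -14.9 kcal/mol plus 4.2 kcal/mol comes to -10.7 kcal/mol, against -10.8 kcal/mol at B3LYP-D3(BJ)/def2-SVP, a gap of 0.1 kcal/mol, inside the margin.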